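I am looking at `N#CC[C@@H:7]([C:5]#[CH:8])[O:4][CH:3]=[CH2:1]>>N#CC[CH:7]=[C:5]=[CH:8][CH2:1][CH:3]=[O:4]`: which bonds have to be made and broken here, and how far apart do two kinds of calculation put its barrier?

The bond C1-C8 has to form and the bond O4-C7 has to break. As drawn, from left to right, this step is a propargyl Claisen-type [3,3]-sigmatropic rearrangement to an allene.

Take the reactant, `[CH:8]#[C:5][C@H:7](CC#N)[O:4][CH:3]=[CH2:1]`, atom by atom. C7 is its stereocentre and carries four different neighbours: a hydrogen, O4, the alkyne carbon C5, and a methylene that leads on to the cyano group. C5 bears no hydrogen; it is triply bonded to C8, the terminal alkyne carbon, which bears one hydrogen. O4 links C7 to C3, and C3 carries one hydrogen and a double bond to C1, a methylene end. Read along the bonds, C1, C3, O4, C7, C5 and C8 make up a chain with C1 and C8 at its two ends. The cyano group and its methylene stand outside that chain, and no bond of theirs changes. At the saddle point the reacting atoms form a ring of six atoms.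

Besides the two bonds named, four others change their order. C3-O4 rises to a double bond and C1-C3 drops to a single bond. C7-C5 rises to a double bond and C5-C8 drops to a double bond. The product, `N#CC[CH:7]=[C:5]=[CH:8][CH2:1][CH:3]=[O:4]`, is new in two places: C5 is now the middle carbon of an allene between C7 and C8, and C1, now a methylene, links C8 to C3, an aldehyde carbon with O4 as its oxygen.

Gas phase, electronic energies, barriers from the reactant at its lowest located minimum; the geometries come from B3LYP-D3(BJ)/def2-SVP. From B3LYP-D3(BJ)/def2-SVP to ωB97M-V/def2-TZVP this step's barrier goes from 25.7 kcal/mol to 30.3 kcal/mol: by +4.6 kcal/mol. The 112 steps of its class computed alike show +4.7 kcal/mol in the median for that change, eight of ten between +4.0 kcal/mol and +6.5 kcal/mol: this step lies inside that span. A next step of this class computed alike: its barrier at B3LYP-D3(BJ)/def2-SVP plus the class's median, give or take 1.8 kcal/mol, is what to expect at ωB97M-V/def2-TZVP: it held in eight of ten or more of these steps. For this step the sum is 30.4 kcal/mol and the barrier at ωB97M-V/def2-TZVP 30.3 kcal/mol: 0.1 kcal/mol apart, within the allowance; taken as it is, the barrier at B3LYP-D3(BJ)/def2-SVP misses that at ωB97M-V/def2-TZVP by 4.6 kcal/mol; this step is one of the 112 steps counted.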